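Question: for the addition of `C#CC` to `[CH2-][N+]#Cc1ccc(OC)cc1`, follow the reaction along its computed path and say where the transition state lies, what the barrier is, and how the two new bonds develop.

Begin at the reactant end, where the atoms are bonded exactly as drawn. The labelled reaction is `COc1ccc([C:7]#[N+:5][CH2-:1])cc1.C[C:9]#[CH:8]>>COc1ccc([C:7]2=[N:5][CH2:1][C:9](C)=[CH:8]2)cc1`. In `COc1ccc([C:7]#[N+:5][CH2-:1])cc1` three atoms stand in a chain: the methylene carbon C1, which carries the formal negative charge, the nitrogen N5 with the formal positive charge, and the carbon C7, drawn with a triple bond to N5 and joined to the ring that bears the methoxy group. In `C[C:9]#[CH:8]` the triple bond lies between C8, which carries a hydrogen, and C9, which carries the methyl group. The product `COc1ccc([C:7]2=[N:5][CH2:1][C:9](C)=[CH:8]2)cc1` holds a five-membered ring. To build it, C7-C8 forms and C1-C9 forms. The link C8-C9 drops to a double bond, drawn triple in the alkyne and double in the ring, and N5-C7 likewise drops from a triple to a double bond.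

Three things are open. Where on the path does the transition state lie? How high is the barrier? Do the two new bonds change in one go, or in separate stages?

Two conventions come in here. For the energies, unless something else is named, an energy here is an electronic energy at B3LYP-D3(BJ)/def2-SVP in the gas phase, and a barrier is counted from the complex of the two partners. For the bonds, the bond orders are of Wiberg's kind, in the IAO basis.

The place to look near the top of the energy profile is the pair of gaps between the ends of the three-atom chain and the two alkyne carbons. In the calculation, at 26% of the stretch of the path in which the bonds change the electronic energy at B3LYP-D3(BJ)/def2-SVP in the gas phase is 12.0 kcal/mol above the complex of the two partners, with C7-C8 at 2.45 Å (bond order 0.21), C1-C9 at 2.52 Å (0.19). As for the saddle point itself, the transition state comes at 27% of the stretch of the path in which the bonds change. Judged by how far the bond changes have come, the transition state is early. Which of the two new bonds has come further there? By the computed bond orders, at the transition state, C1-C9 and C7-C8 are about equally far along.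

The height is next. The path's own top corresponds to a barrier in electronic energy above the complex of the two partners at B3LYP-D3(BJ)/def2-SVP in the gas phase that comes to 12.0 kcal/mol. A single-point energy on the same geometries gives a barrier in electronic energy above the complex of the two partners at ωB97M-V/def2-TZVP//B3LYP-D3(BJ)/def2-SVP in the gas phase that comes to 13.8 kcal/mol.

Beyond the saddle point the question is how each contact turns into a bond. For the bond at the methylene end, C1-C9 is half changed at 48% of the stretch of the path in which the bonds change. For the bond at the carbon next to the aryl ring, C7-C8 is half changed at 52% of that stretch. On the shape of the whole change, along the path the bonds change in one stage.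

What remains is to look at the ring on the product side, where the same two distances and their bond orders can be read again, along with the energy against the starting complex. The computed path shows that at 76% of the stretch of the path in which the bonds change the electronic energy at B3LYP-D3(BJ)/def2-SVP in the gas phase is 33.4 kcal/mol below the complex of the two partners, with C7-C8 at 1.98 Å (bond order 0.81), C1-C9 at 1.76 Å (0.87).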